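Let me take the step as drawn: `C/[N:8]=[C:4](\C)[O:3][c:1]1cccc(C(=O)C(F)(F)F)c1>>C[N:8]([C:4](C)=[O:3])[c:1]1cccc(C(=O)C(F)(F)F)c1`. As drawn, from left to right, this step is a Chapman rearrangement.

The forecaster pictured the lone pair on N8 as the nucleophile reaching for C1. It pictured O3 as the leaving group. I keep that frame in mind and go to the drawing myself.

What is bonded to what on the left? C1 is a carbon of the six-membered ring, and it carries O3. O3 is joined to C4. C4 carries a methyl group and a double bond to N8. N8 carries a second methyl group. The ring also carries a trifluoroacetyl group, meta to C1.

What is bonded to what on the right? N8 now has three partners: C1, C4 and its methyl group. C4 has a double bond to O3. So C1-N8 forms and C1-O3 breaks. O3-C4 rises to a double bond, and C4-N8 drops to a single bond. That is my reading of the drawing, and I commit to it.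

Now the forecaster's route to a barrier. The forecaster reasoned that O3, C4, N8 and C1 would have to share one cramped arrangement. It argued that C4 would hold the two heteroatoms at an acute angle. Nitrogen should then reach C1 only from an awkward direction. The forecaster thought that pushing electron density into the ring at C1 would cost energy too. The trifluoroacetyl group should help by stabilizing negative charge in the ring. The forecaster reasoned that its meta position would limit that help to induction. It judged that the two methyl groups would do little. The forecaster concluded that the awkward approach would weigh on the barrier, and that the ring's substituent would take back only part of it.

Then the forecaster's route to the transition state. It pictured both contacts to C1 as stretched and roughly balanced. The forecaster expected C1-N8 to be slightly longer than C1-O3, because nitrogen would be the larger, softer partner. It concluded that the transition state would be central.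

That is everything on the forecasting side. I turn to the calculation, and I take one question at a time.

Energy comes first. What follows is electronic energy with zero-point energy at PBE0-D3(BJ)/def2-TZVP on geometries from B3LYP-D3(BJ)/def2-SVP in the gas phase wherever nothing else is named, with each barrier counted from the reactant at its lowest located minimum. Between the two sides of the step stands a -18.6 kcal/mol reaction energy in electronic energy with zero-point energy between the separate, relaxed molecules of the two sides at PBE0-D3(BJ)/def2-TZVP//B3LYP-D3(BJ)/def2-SVP in the gas phase.

How high is the climb on the way there? The calculation gives a barrier of 34.1 kcal/mol in electronic energy with zero-point energy above the reactant at its lowest located minimum at PBE0-D3(BJ)/def2-TZVP//B3LYP-D3(BJ)/def2-SVP in the gas phase. The blind forecast of 38.0 kcal/mol for the barrier in electronic energy with zero-point energy above the reactant at its lowest located minimum at PBE0-D3(BJ)/def2-TZVP//B3LYP-D3(BJ)/def2-SVP in the gas phase was 3.9 kcal/mol too high.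

Next I go to the saddle point itself. It carries a single imaginary frequency of 579i cm-1.

I begin with the contact to nitrogen. The optimised structure has C1-N8 measuring 1.80 Å at the transition state. The forecast of 1.95 Å for C1-N8 was 0.15 Å too long, which counts as a hit. The path on this side ends with C1-N8 measuring 1.42 Å at the product end of the path.

Now the contact to oxygen, starting from the left of the drawing. The path opens with C1-O3 measuring 1.38 Å at the reactant end of the path. The saddle point then shows C1-O3 measuring 1.67 Å at the transition state. The forecast of 1.90 Å for C1-O3 was 0.23 Å too long.

Distances are settled, so I move on to the electrons. The charges are IAO charges and the bond orders are of Wiberg's kind, in the IAO basis, at B3LYP-D3(BJ)/def2-SVP.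

I read the four bonds at the saddle point one pair at a time. The pair at C1 shows C1-N8 with a bond order of 0.53 at the transition state and C1-O3 with a bond order of 0.60. The pair at C4 shows O3-C4 with a bond order of 1.26 and C4-N8 with a bond order of 1.56.

Charges come in pairs for me, one atom at a time. For nitrogen I set N8 with a charge of -0.32 e at the reactant end of the path beside N8 with a charge of -0.22 e at the transition state. For oxygen I set O3 with a charge of -0.32 e at the reactant end of the path beside O3 with a charge of -0.38 e at the transition state. For the ring carbon I set C1 with a charge of 0.21 e at the reactant end of the path beside C1 with a charge of 0.25 e at the transition state.

What does the motion over the saddle point look like? C1-N8 makes up 47% of the stretching of the two forming and breaking bonds in the imaginary mode. C1-O3 makes up 53% of the stretching of the two forming and breaking bonds in the imaginary mode. Along the path the bonds change in one stage.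

One question remains: where on the path does the saddle point stand? C1-N8 stands at 50% of its change in bond order at the transition state. C1-O3 stands at 40% of its change in bond order. The two forming and breaking bonds have made 45% of their change in bond order on average. The blind forecast that the transition state would be central holds: the transition state is central.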